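The reaction as drawn is `[H]/N=[C:3]([OH:4])/[CH:5]=[C:6](\C)N>>C[C:6](N)([OH:4])[CH:5]=[C:3]=N`, and its reactant is an open chain of four carbon atoms. On C3 sit a hydroxyl group, whose oxygen is O4, and a doubly bonded imino nitrogen; on C6 sit a methyl group and an amino group; between them lies C5, which carries one hydrogen and is joined to C6 by a double bond and to C3 by a single bond. This step is classed by the bonds that change in it: a carbon-oxygen bond forms, a carbon-oxygen bond breaks, a carbon-carbon single bond becomes a double bond and a carbon-carbon double bond becomes a single bond; the other members are steps that start from one molecule, taken from two public data sets and computed anew, that share this pattern. The class takes in which changing bonds share an atom and leaves out all else in a structure; in size the members go up to 10 non-hydrogen atoms. In this step, O4 changes its carbon partner: the C3-O4 bond breaks and the C6-O4 bond forms. In the same step, C6-C5 drops to a single bond and C3-C5 rises to a double bond. C3 and C6 are bonded to each other in neither structure, and C5 is the atom that links them. At the saddle point the reacting atoms C3, O4, C6 and C5 form a ring of four atoms. In the product, C6 now bears the hydroxyl group beside its methyl and amino groups, and its bond to C5 is single. C3 now bears no oxygen and holds two cumulated double bonds, one to C5 and one to the imino nitrogen. Geometries from B3LYP-D3(BJ)/def2-SVP; on them electronic energies in the gas phase, barriers from the minimum at the reactant end of the path. -0.3 kcal/mol: by so much this step's barrier moves from B3LYP/def2-SVP, 58.2 kcal/mol, to B3LYP-D3(BJ)/def2-SVP, 57.9 kcal/mol. The 302 steps of its class computed alike show -0.4 kcal/mol in the median for that change, eight of ten between -1.1 kcal/mol and +0.2 kcal/mol: this step lies inside that span. A small median move, -0.4 kcal/mol: the allowance is what to mind; take the barrier at B3LYP/def2-SVP of a next step computed alike and add the median of its class; the barrier at B3LYP-D3(BJ)/def2-SVP should lie within 0.7 kcal/mol of that: the sum lay that near in eight of ten or more of the steps counted. This step's own barriers, 58.2 kcal/mol at B3LYP/def2-SVP and 57.9 kcal/mol at B3LYP-D3(BJ)/def2-SVP, differ by 0.3 kcal/mol; adding the median gives 57.8 kcal/mol and leaves 0.1 kcal/mol: within the allowance. This step belongs to the 302 steps counted.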